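`C/[CH:6]=[CH:5]/[CH:8]=[CH:7]/C#N.FC(F)(F)[CH:3]=[O:9]>>C[C@H:6]1[CH:5]=[CH:8][C@@H:7](C#N)[C@H:3](C(F)(F)F)[O:9]1`

`CO/[CH:7]=[CH:8]/[CH:5]=[CH:6]/C.FC(F)(F)[CH:3]=[O:9]>>CO[C@@H:7]1[CH:8]=[CH:5][C@H:6](C)[O:9][C@H:3]1C(F)(F)F`

The two reactions shown share their class: either one, taken from left to right as drawn, is a hetero-Diels-Alder reaction of a diene with a heterodienophile.

One group separates the two reactions: the substituent on C7 is a cyano group in the cyano member and a methoxy group in the methoxy member. The left-hand side of each reaction holds two molecules: trifluoroacetaldehyde, with its double bond C3-O9, and an open-chain diene whose carbon chain runs C6, C5, C8, C7, with double bonds at C5-C6 and C7-C8. The right-hand side of each holds one molecule, a six-membered ring of C3, C7, C8, C5, C6 and O9. Two bonds stand on the right-hand side that the left-hand side lacks: C7-C3 and C6-O9 form. No connection between two atoms is gone. C3-O9, C5-C6 and C7-C8 each drop to a single bond, and C8-C5 rises to a double bond. The changed group sits directly on C7, an atom whose bonds change, on both sides: its carbon is bonded to C7 in the cyano member, its oxygen in the methoxy member. On the left-hand side C7 is one end of the diene; on the right-hand side it is a ring atom bonded to C3 and C8. The group stands further off from C6-O9, with three bonds of the chain between C7 and C6.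

The structures of reactants and products were optimised once, in the gas phase, and both media use them; the reaction energies compared are electronic ones, from the single level B3LYP-D3(BJ)/def2-SVP; right-hand side less left-hand side, taken between the separate, relaxed molecules of the two sides: that is either member's reaction energy; reaction energies are ranked with their signs, the more negative being the lower, and not ranked at 1.0 kcal/mol or less apart.

The cyano member has a reaction energy of -27.3 kcal/mol in the gas phase, the methoxy member one of -29.1 kcal/mol; the two differ by 1.8 kcal/mol, with the methoxy member the lower.

In a conductor-like polarizable continuum model of acetonitrile the reaction energy of the cyano member is -25.1 kcal/mol and that of the methoxy member -27.1 kcal/mol: a difference of 2.0 kcal/mol, and the methoxy member lies lower.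

On paper, the methoxy member's reaction forwards and the cyano member's backwards add up to an exchange, whose energy is the methoxy member's reaction energy less the cyano member's.

As the medium changes, the cyano member's reaction energy shifts by +2.2 kcal/mol, the methoxy member's by +2.0 kcal/mol; the difference between the two changes by 0.2 kcal/mol, from -1.8 kcal/mol to -2.0 kcal/mol.

In this class, where 479 pairs of 470 reactions are counted, a pair's difference changes by a median of 0.6 kcal/mol, against 2.1 kcal/mol for a reaction energy alone, both as sizes; in eight pairs out of ten the change is 1.3 kcal/mol or less; 337 pairs can be ranked in the gas phase, and in the conductor-like model of acetonitrile the ranking is unchanged in 318, reversed in 1 and lost, as too close, in 18; this pair is part of that count.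

If the pair is a new one of this class, take the difference as it stands in the gas phase and use that value in the conductor-like model of acetonitrile: eight pairs out of ten stay within 1.3 kcal/mol; the ranking is kept in 318 of 337 ranked pairs; one reaction energy alone shifts by 2.1 kcal/mol in the median, at least double the 0.6 kcal/mol of a difference; the accuracy of the continuum model is not what these counts test.

Carried over unchanged, this pair's difference would be off by 0.2 kcal/mol, within the 1.3 kcal/mol allowed; and the methoxy member keeps the lower reaction energy from the gas phase to the conductor-like model of acetonitrile.

How often such an estimate holds was counted on some computed cases of the class; for further cases it may hold less often.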